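We begin with the frontier orbitals of the two molecules on the board, where partner A is `[CH2-:9]/[N+:6](C)=[CH:5]/C#N`, which bears C5, N6 and C9, and partner B is `[CH2:3]=[N:8]C`, which bears C3 and N8. Here the level is B3LYP-D3(BJ)/def2-TZVP//B3LYP-D3(BJ)/def2-SVP in the gas phase, energies are told in electronic energy and a barrier is measured from the complex of the two partners, save where something else is named. In the calculation we see the HOMO of partner A at -5.3 eV at B3LYP-D3(BJ)/def2-SVP and the LUMO of partner A at -1.5 eV at B3LYP-D3(BJ)/def2-SVP. Beside them we write the HOMO of partner B at -6.9 eV at B3LYP-D3(BJ)/def2-SVP and the LUMO of partner B at -0.3 eV at B3LYP-D3(BJ)/def2-SVP.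

Now the whole step as drawn: `C/[N+:6]([CH2-:9])=[CH:5]\C#N.C[N:8]=[CH2:3]>>C[N:6]1[CH2:9][CH2:3][N:8](C)[CH:5]1C#N`. The step drawn here, read from left to right, is a 1,3-dipolar cycloaddition of an azomethine ylide to an imine.

Let us read the structures. Partner A carries a formal positive charge on N6 and a formal negative charge on C9, and N6 bears a methyl group. C5 holds the cyano group and one hydrogen, and C9 is a methylene end. Partner B offers a double bond between N8 and C3, with a methyl group on N8 and a methylene end at C3. Two bonds form, C5-N8 and C9-C3, and both N8-C3 and C5-N6 drop to single bonds. The product is a five-membered ring. In that ring, C5 stands between the two nitrogens, and each nitrogen has its methyl group.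

What is open? How far apart are the reacting atoms at the saddle point, and how far has each bond come? Which partner gives electrons? How high is the climb, and where does the step end?

Take the geometry. The exo transition state has C5-N8 at 2.41 Å and C9-C3 at 2.15 Å at the transition state. Bond orders are Wiberg bond orders in the IAO basis and charges are IAO charges, at B3LYP-D3(BJ)/def2-SVP. The bond order of C9-C3 at the transition state, 0.40, is larger than that of C5-N8, 0.24. In terms of progress, C5-N8 stands at 25% of its change in bond order at the transition state, and C9-C3 stands at 40% of its change in bond order. The two forming bonds have made 33% of their change in bond order on average, with a synchronicity of 0.76 at the transition state. Two of the bonds that give up order carry an N8-C3 bond order of 1.59 at the transition state and a C9-N6 bond order of 1.28. C9-N6 is drawn single on both sides, but it has partial double-bond character in the ylide. The saddle point is early, and the path runs in one stage.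

Which way do the electrons run? Looking at the orbitals again, the gap from the HOMO of partner B to the LUMO of partner A at B3LYP-D3(BJ)/def2-SVP, 5.4 eV, is larger than the gap from the HOMO of partner A to the LUMO of partner B at B3LYP-D3(BJ)/def2-SVP, 5.0 eV. At the saddle point itself, partner A has given up 0.16 e of charge at the transition state, and partner B has taken up 0.16 e of charge at the transition state.

What does it cost to bend each partner into shape? The electronic distortion energy of partner B at B3LYP-D3(BJ)/def2-SVP in the gas phase, 7.4 kcal/mol, is smaller than that of partner A, 10.5 kcal/mol. Once bent, the two partners meet with an electronic interaction energy of -16.0 kcal/mol between the two distorted partners at the transition state at B3LYP-D3(BJ)/def2-SVP in the gas phase.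

How high is the climb, then? The calculation gives an 11.2 kcal/mol barrier above the complex of the two partners, in electronic energy at B3LYP-D3(BJ)/def2-TZVP//B3LYP-D3(BJ)/def2-SVP in the gas phase. And where does the step end? The ring closes with a reaction energy that comes to -32.2 kcal/mol between the minima at the two ends of the path, in electronic energy at B3LYP-D3(BJ)/def2-TZVP//B3LYP-D3(BJ)/def2-SVP in the gas phase. With the geometries unchanged, a better level, ωB97M-V/def2-TZVP, gives this step a reaction energy of -46.3 kcal/mol.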